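`CC[O:3][C:8]CC(F)(F)F.C1CC1[SiH3:9]`

On C8 of the drawing sit an ethoxy group, bound through O3, and a methylene that carries a trifluoromethyl group, while Si9 bears a cyclopropyl group, two further hydrogens and H9: `CC[O:3][C:8]CC(F)(F)F.C1CC1[SiH3:9]>>CC[O:3][C@@H:8](CC(F)(F)F)[SiH2:9]C1CC1`. Partner A is `CC[O:3][C:8]CC(F)(F)F`, which bears O3 and C8, and partner B is `[SiH3:9]C1CC1`, which bears H9 and Si9. As drawn, from left to right, this step is an insertion of a singlet carbene into the Si-H bond of a hydrosilane.

Reading the two sides against each other, C8-Si9 and C8-H9 form, and Si9-H9 breaks, all in the same step. That leaves a few things to ask as a practical chemist. How close have these three atoms come at the saddle point? Do the silicon and the hydrogen arrive on C8 evenly? Which partner gives up electrons?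

The optimised saddle point has C8-Si9 at 2.25 Å and C8-H9 at 2.05 Å and Si9-H9 at 1.54 Å at the transition state. For scale, the path ends at a C8-Si9 distance of 1.91 Å at the product end of the path and a C8-H9 distance of 1.11 Å. Partner B starts from an Si9-H9 distance of 1.49 Å at the reactant end of the path.

Distances alone leave the bonding open. The charges are IAO charges and the bond orders are of Wiberg's kind, in the IAO basis, at B3LYP-D3(BJ)/def2-SVP. Which of the two new bonds on C8 has come further? C8-Si9 is further along than C8-H9 at the transition state, because the bond order of C8-H9 at the transition state, 0.16, is smaller than that of C8-Si9, 0.42. In terms of progress, C8-Si9 has covered 44% of the way to its product bond order at the transition state, and C8-H9 has covered 16% of the way to its product bond order. And the bond that has to break? Si9-H9 has covered 19% of the way to its product bond order. The three forming and breaking bonds have made 26% of their change in bond order on average. Along the path, the saddle point is early.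

Now the electrons. Partner A has given up 0.11 e of charge at the transition state, and partner B has taken up 0.11 e of charge at the transition state.

Then come the energies. Unless something else is named, barriers are counted from the complex of the two partners and given in free energy (harmonic, 1 M), in the gas phase, at ωB97X-D/def2-SVP//B3LYP-D3(BJ)/def2-SVP. What does it cost to bend each partner into shape? The electronic distortion energy of partner A at B3LYP-D3(BJ)/def2-SVP in the gas phase, 2.3 kcal/mol, is smaller than that of partner B, 7.2 kcal/mol. How high is the climb to the saddle point? The calculation gives a barrier of 7.2 kcal/mol at ωB97X-D/def2-SVP//B3LYP-D3(BJ)/def2-SVP in the gas phase, in free energy (harmonic, 1 M), above the complex of the two partners. Where does the step end? It closes with a reaction energy of -59.3 kcal/mol at ωB97X-D/def2-SVP//B3LYP-D3(BJ)/def2-SVP in the gas phase, in free energy (harmonic, 1 M), between the minima at the two ends of the path.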